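Let us start with the ring of five reacting atoms at the transition state, and for that you need the reaction as drawn: `C/[N:5]=[N+:9](\C)[N-:8]c1ccccc1Cl.C[C:6]#[CH:4]>>C[N:5]1[N:9](C)[N:8](c2ccccc2Cl)[C:6](C)=[CH:4]1`. Which atoms are they? The left-hand partner gives a chain of three nitrogens, N5, N9 and N8, and the alkyne gives its two carbons, C4 and C6.

What does the chain carry? N5 bears a methyl group and is drawn with a double bond to N9. N9 bears another methyl group and a formal plus charge. N8 bears a formal minus charge and a phenyl ring with chlorine at the ortho position. And the alkyne? C6 bears a methyl group, and C4 is the terminal carbon with its hydrogen.

Which ends meet? Look at the product: N5 is bonded to C4, and N8 is bonded to C6. Two bonds form, N5-C4 and N8-C6. The drawn product therefore places the methyl-bearing carbon C6 beside the nitrogen with the aryl ring, and the hydrogen-bearing carbon C4 beside N5. What is left in the product? You have a ring of five atoms with three nitrogens in a row and one carbon-carbon double bond. The methyl groups on N5 and N9 stay where they are, as does the aryl ring on N8. The hydrogen stays on C4, and the product is drawn with no formal charges.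

How high is the barrier to closing this ring? Each number in a solvent rests on single points at the gas-phase geometries, in electronic energy at B3LYP-D3(BJ)/def2-SVP, and is set against the gas phase; the barrier is counted from the complex of the two partners; up to 0.5 kcal/mol counts as about the same. For this step the calculation finds a barrier of 20.5 kcal/mol in the gas phase. In the conductor-like model acetonitrile raises the barrier by 1.6 kcal/mol and toluene raises it by 0.9 kcal/mol. N9 is the one nitrogen of the chain that takes part in neither new bond. In SMD acetonitrile raises the barrier by 1.3 kcal/mol and toluene raises it by 0.3 kcal/mol: the second counts as about the same as in the gas phase. Between the conductor-like model and SMD the barrier differs most for toluene: by 0.6 kcal/mol, SMD's being the lower. The charges are IAO charges. The labelled atoms are the three nitrogens N5, N9 and N8 of the chain and the two alkyne carbons C4 and C6, and at them N5-C4 and N8-C6 form, N5-N9 drops to a single bond and C4-C6 drops to a double bond. The labelled atoms bear 0.28 e less charge, whatever its sign, at the transition state than at the reactant end of the path. In every 100 steps computed alike whose labelled atoms bear over 0.10 e less charge, signs aside, at the transition state, acetonitrile in the conductor-like model lowers the barrier in 31, raises it in 34 and leaves it about the same in 35: this step belongs to the 34 with the higher barrier; in SMD acetonitrile raises this step's barrier.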